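`CC(=O)/[CH:2]=[CH:3]/[CH2:5][O:4][C:8](N(C)C)=[CH2:9]`

Six atoms form the ring in which the bonds change at the saddle point: C2, C3, C5, O4, C8 and C9, arranged in a chair. As drawn, from left to right, this step is a Claisen-type [3,3]-sigmatropic rearrangement of an allyl vinyl or allyl aryl ether, sulfide or amine. In the reactant `[CH2:9]=[C:8]([O:4][CH2:5]/[CH:3]=[CH:2]/C(C)=O)N(C)C`, O4 links C5 to C8, C8 carries the dimethylamino group and the methylene end C9, and C2 carries the acetyl group. On the way to the product `[CH2:5]=[CH:3][C@@H:2]([CH2:9][C:8](=[O:4])N(C)C)C(C)=O`, C9-C2 forms and O4-C5 breaks. C8-O4 rises to a double bond and C5-C3 rises to a double bond, whereas C9-C8 drops to a single bond and C3-C2 drops to a single bond. In the product, C8 is the carbonyl carbon of a dimethylamide group.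

How high is the barrier to this reorganisation, what is the reaction energy, and by how much do these numbers differ from level to level? The saddle point and the minima on both sides were optimised at B3LYP-D3(BJ)/def2-SVP in the gas phase, and every other level discussed is a single point on those structures. The level is B3LYP-D3(BJ)/def2-SVP in the gas phase and the energies are given in electronic energy, unless something else is named; a barrier is counted from the reactant at its lowest located minimum. For the step as drawn, the calculation gives an 18.7 kcal/mol barrier in electronic energy above the reactant at its lowest located minimum at B3LYP-D3(BJ)/def2-SVP in the gas phase. It also finds a reaction energy of -34.0 kcal/mol in electronic energy between the separate, relaxed molecules of the two sides at B3LYP-D3(BJ)/def2-SVP in the gas phase.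

A first single point keeps the basis set of the optimisation. This calculation gives a 24.5 kcal/mol barrier in electronic energy above the reactant at its lowest located minimum at B3LYP/def2-SVP//B3LYP-D3(BJ)/def2-SVP in the gas phase. For the overall step it yields a reaction energy of -31.2 kcal/mol in electronic energy between the separate, relaxed molecules of the two sides at B3LYP/def2-SVP//B3LYP-D3(BJ)/def2-SVP in the gas phase. Going from B3LYP-D3(BJ)/def2-SVP to B3LYP/def2-SVP//B3LYP-D3(BJ)/def2-SVP, in electronic energy in the gas phase, raises the barrier, counted from the reactant at its lowest located minimum, by 5.8 kcal/mol.

A second single point keeps the functional of the optimisation and takes another basis set. Here the step has a 17.1 kcal/mol barrier in electronic energy above the reactant at its lowest located minimum at B3LYP-D3(BJ)/6-31G(d)//B3LYP-D3(BJ)/def2-SVP in the gas phase. Its overall energy change is a reaction energy of -34.6 kcal/mol in electronic energy between the separate, relaxed molecules of the two sides at B3LYP-D3(BJ)/6-31G(d)//B3LYP-D3(BJ)/def2-SVP in the gas phase. Going from B3LYP-D3(BJ)/def2-SVP to B3LYP-D3(BJ)/6-31G(d)//B3LYP-D3(BJ)/def2-SVP, in electronic energy in the gas phase, lowers the barrier, counted from the reactant at its lowest located minimum, by 1.6 kcal/mol.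

A third stays with that basis set and takes another functional. The computed step now has a 24.1 kcal/mol barrier in electronic energy above the reactant at its lowest located minimum at M06-2X/6-31G(d)//B3LYP-D3(BJ)/def2-SVP in the gas phase. Alongside it stands a reaction energy of -34.0 kcal/mol in electronic energy between the separate, relaxed molecules of the two sides at M06-2X/6-31G(d)//B3LYP-D3(BJ)/def2-SVP in the gas phase. Going from B3LYP-D3(BJ)/def2-SVP to M06-2X/6-31G(d)//B3LYP-D3(BJ)/def2-SVP, in electronic energy in the gas phase, raises the barrier, counted from the reactant at its lowest located minimum, by 5.4 kcal/mol.

A fourth single point brings a functional and a basis set that have not yet appeared. The calculation arrives at a 20.7 kcal/mol barrier in electronic energy above the reactant at its lowest located minimum at PBE0-D3(BJ)/def2-TZVP//B3LYP-D3(BJ)/def2-SVP in the gas phase. For the overall step there is a reaction energy of -34.2 kcal/mol in electronic energy between the separate, relaxed molecules of the two sides at PBE0-D3(BJ)/def2-TZVP//B3LYP-D3(BJ)/def2-SVP in the gas phase. Going from B3LYP-D3(BJ)/def2-SVP to PBE0-D3(BJ)/def2-TZVP//B3LYP-D3(BJ)/def2-SVP, in electronic energy in the gas phase, raises the barrier, counted from the reactant at its lowest located minimum, by 2.0 kcal/mol.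

The remaining single point returns to the basis set of the optimisation, with one further functional. The step then has a 25.3 kcal/mol barrier in electronic energy above the reactant at its lowest located minimum at ωB97X-D/def2-SVP//B3LYP-D3(BJ)/def2-SVP in the gas phase. The computed overall change is a reaction energy of -36.2 kcal/mol in electronic energy between the separate, relaxed molecules of the two sides at ωB97X-D/def2-SVP//B3LYP-D3(BJ)/def2-SVP in the gas phase. Going from B3LYP-D3(BJ)/def2-SVP to ωB97X-D/def2-SVP//B3LYP-D3(BJ)/def2-SVP, in electronic energy in the gas phase, raises the barrier, counted from the reactant at its lowest located minimum, by 6.6 kcal/mol.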